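A: The forecaster had only the structures, the bonds that change, the level and the medium to go on; no number from the calculation reached it.

B: Then start from the structures. Which step did it look at?

A: The step runs `CN(C)C(=O)[C@@H:4](C)[CH2:1][O:3][CH:6]=[O:7]>>CN(C)C(=O)[C:4](C)=[CH2:1].[O:3]=[CH:6][OH:7]`. As drawn, from left to right, this step is an ester pyrolysis (syn elimination of an acid from a carboxylic or carbonic ester).

B: What can anyone read off the drawing alone?

A: C4 carries a methyl group, the dimethylamide group, H4 and the methylene carbon C1. C1 is bonded to O3, and O3 belongs to the ester group, whose carbon C6 has O7 as its carbonyl oxygen. No atom on the left side carries a formal charge. On the right stand `[CH2:1]=[C:4](C)C(=O)N(C)C` and `O=CO`. The dimethylamide group stays bonded to C4 on both sides of the drawing.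

B: Which bonds have to change to get there?

A: H4-O7 forms, H4-C4 breaks and C1-O3 breaks. C4-C1 rises to a double bond, O3-C6 rises to a double bond, and C6-O7 drops to a single bond. H4, C4, C1, O3, C6 and O7 form a ring of six atoms at the transition state.

B: What did the forecaster make of all that, with no numbers in hand?

A: The forecaster reasoned that the new double bond between C1 and C4 would be conjugated with the amide carbonyl. It reasoned that the tertiary carbon C4 would stabilise the partial positive charge expected there as H4 departs, but that premise is mistaken: in an ester pyrolysis the hydrogen leaves as a proton, and the carbon that gains positive charge is the one losing the oxygen, here C1. On the forecaster's reasoning, both effects should lower the barrier compared with a primary unsubstituted ester.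

B: Was there anything on the other side of the scale?

A: The forecaster judged that the step would be strongly endothermic, and that this would keep the barrier high.

B: And the geometry of the saddle point?

A: The forecaster pictured C1-O3 as substantially stretched there. It expected H4-O7 to be a bond still in the making, with the hydrogen transfer partway done. Given the endothermicity and the stretching of C1-O3, the transition state should lie late, with the alkene largely formed.

B: Now to the calculation. What motion carries the molecule over the saddle point?

A: The optimised structure has a single imaginary frequency of 1346i cm-1. Of the stretching of the three forming and breaking bonds in the imaginary mode, H4-O7 makes up 50%; of the stretching of the three forming and breaking bonds in the imaginary mode, H4-C4 makes up 49%. Of the stretching of the three forming and breaking bonds in the imaginary mode, C1-O3 makes up 1%. The ring at that point carries an angle H4-C4-C1-O3 of 10° at the transition state.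

B: Take the forming bond to the hydrogen.

A: For that bond the calculation has H4-O7 at 0.98 Å at the product end of the path and H4-O7 at 1.31 Å at the transition state. The forecast of 1.30 Å for H4-O7 came out 0.01 Å too short, which counts as a hit.

B: And the breaking carbon-oxygen bond?

A: Its two computed values are C1-O3 at 1.44 Å at the reactant end of the path and C1-O3 at 2.01 Å at the transition state. The forecast of 2.02 Å for C1-O3 came out 0.01 Å too long, which counts as a hit.

B: What about the bond that H4 leaves?

A: The optimised structures have H4-C4 at 1.10 Å at the reactant end of the path and H4-C4 at 1.32 Å at the transition state.

B: How high is the climb, and what does the step cost overall?

A: Unless something else is named, an energy here is an electronic energy at ωB97M-V/def2-TZVP on geometries from B3LYP-D3(BJ)/def2-SVP in the gas phase, and a barrier is counted from the minimum at the reactant end of the path. For the step as a whole the calculation gives a reaction energy of 12.8 kcal/mol in electronic energy between the minima at the two ends of the path at ωB97M-V/def2-TZVP//B3LYP-D3(BJ)/def2-SVP in the gas phase. The path carries a 53.1 kcal/mol barrier in electronic energy above the minimum at the reactant end of the path at ωB97M-V/def2-TZVP//B3LYP-D3(BJ)/def2-SVP in the gas phase. The blind forecast of 38.0 kcal/mol for the barrier in electronic energy above the minimum at the reactant end of the path at ωB97M-V/def2-TZVP//B3LYP-D3(BJ)/def2-SVP in the gas phase came out 15.1 kcal/mol too low.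

B: How far have the bonds come at the saddle point?

A: The charges are IAO charges and the bond orders are of Wiberg's kind, in the IAO basis, at B3LYP-D3(BJ)/def2-SVP. The bonds drawn as forming and breaking stand with a bond order of 0.37 for H4-O7 at the transition state, a bond order of 0.45 for H4-C4 and a bond order of 0.36 for C1-O3. The bond order of H4-C4 at the transition state, 0.45, is larger than that of C1-O3, 0.36. Around the rest of the ring the structure has a bond order of 1.33 for C4-C1 at the transition state, a bond order of 1.50 for O3-C6 and a bond order of 1.43 for C6-O7.

B: Set those against the two ends of the path.

A: H4-O7 stands at 46% of its change in bond order; H4-C4 stands at 53% of its change in bond order. C1-O3 stands at 60% of its change in bond order. On average the three forming and breaking bonds stand at 53% of their change in bond order, with a synchronicity of 0.93 at the transition state.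

B: What do the charges on H4 and O3 do?

A: H4 carries 0.13 e on H4 at the reactant end of the path and 0.27 e on H4 at the transition state. O3 carries -0.33 e on O3 at the reactant end of the path and -0.45 e on O3 at the transition state.

B: How many stages does the path have?

A: Along the path the bonds change in one stage.

B: And where on the path does the saddle point sit?

A: The blind forecast that the transition state would be late does not hold: the saddle point is central.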